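`C([CH:9]=[O:1])[CH2:7][NH2:5]`

Start with what you can read straight off the drawing. You have a short open chain with a reactive group at each end. At one end, C7 carries the amino nitrogen N5, and C7 also bears the hydrogen H7. N5 bears the hydrogen H5. At the other end, C9 is the carbonyl carbon of an aldehyde, double-bonded to the oxygen O1. Between C7 and C9 stands one methylene carbon.

Here is the reaction as drawn: `C([CH:9]=[O:1])[CH2:7][NH2:5]>>[H]/[N:5]=[CH:7]/C[CH2:9][OH:1]`.

Now compare the two sides atom by atom. What has to happen? H7 leaves C7 and ends up on C9, so C7-H7 breaks and C9-H7 forms. H5 leaves N5 and ends up on O1, so N5-H5 breaks and O1-H5 forms. C7-N5 rises to a double bond, and C9-O1 drops to a single bond. Two bonds form and two break, and at the transition state the reacting atoms form a ring of six atoms.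

What would a forecaster make of this, with only these structures to go on? The forecaster reasoned that nothing in the molecule would help the transfer. It thought there was no conjugation and no acid or base catalyst to ease the way. The forecaster assumed that the barrier should reflect this lack of help. The forecaster expected H7 to move as a hydride-like particle. The lone pair on N5 should push electron density toward C7 as H7 departs. Iminium character should then build at N5 and alkoxide character at O1. Only then would H5 be acidic enough to be drawn strongly to the negative O1. The forecaster reasoned that N5-H5 would stretch before O1-H5 was substantially made, so that N5-H5 would change earlier. The forecaster concluded that the hydride shift would be largely done at the saddle point and that the proton transfer would finish afterwards; it inferred a path in two stages. The forecaster judged the energies of the two ends to be close and the hydride bridge to look symmetric; it concluded that the transition state should be central.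

Now to the calculation, and a word on how its numbers are counted. Barriers are counted from the minimum at the reactant end of the path; unless something else is named they are given in electronic energy, in the gas phase, at B3LYP-D3(BJ)/def2-SVP. For the bonds, by bond order is meant the Wiberg bond order in the IAO basis.

Where on the path does the highest point stand? The transition state lies at 38% of the stretch of the path in which the bonds change. On that position, the blind forecast that the transition state would be central does not hold: judged by how far the bond changes have come, the transition state is early.

Stop at this saddle point and look at the four bonds to H7 and H5. What do the two moving hydrogens look like there? 38% into the stretch of the path in which the bonds change, the electronic energy at B3LYP-D3(BJ)/def2-SVP in the gas phase stands at 54.5 kcal/mol above the minimum at the reactant end of the path; C9-H7 is 1.35 Å long (bond order 0.55), O1-H5 is 1.77 Å long (0.12), C7-H7 is 1.69 Å long (0.29), N5-H5 is 1.05 Å long (0.78). The hydride bridge is less symmetric than the forecaster judged, with H7 already closer to C9 than to C7.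

The climb to this saddle point comes out as a 54.5 kcal/mol barrier in electronic energy above the minimum at the reactant end of the path at B3LYP-D3(BJ)/def2-SVP in the gas phase. A second calculation on the same geometry gives a 58.1 kcal/mol barrier in electronic energy above the minimum at the reactant end of the path at ωB97M-V/def2-TZVP//B3LYP-D3(BJ)/def2-SVP in the gas phase. The blind forecast of 45.0 kcal/mol for the barrier in electronic energy above the minimum at the reactant end of the path at B3LYP-D3(BJ)/def2-SVP in the gas phase came out 9.5 kcal/mol too low.

Now follow the bonds along the path. Do they change together or one after the other? Along the path C7-H7 changes before N5-H5. You can put positions on this: C7-H7 is half changed at 29% of the stretch of the path in which the bonds change, and N5-H5 is half changed at 77% of that stretch.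

Now take the pair of bonds at H5. O1-H5 is half changed at 77% of that stretch. As for that pair, the blind forecast that N5-H5 would change before O1-H5 along the path does not hold: along the path N5-H5 and O1-H5 change together. The forecast that the path would run in two stages does not hold: the path runs in one stage.

How does H5 stand beyond the saddle point? Go on down the path and watch its two bonds, N5-H5 and O1-H5. 75% into the stretch of the path in which the bonds change, the electronic energy at B3LYP-D3(BJ)/def2-SVP in the gas phase stands at 37.4 kcal/mol above the minimum at the reactant end of the path; C9-H7 is 1.14 Å long (bond order 0.90), O1-H5 is 1.40 Å long (0.37), C7-H7 is 2.24 Å long (0.01), N5-H5 is 1.23 Å long (0.53).

The point at 75% of that stretch is not the path's end: its energy stands 32.6 kcal/mol above the minimum at the product end of the path. For the whole step the calculation gives a reaction energy of 4.8 kcal/mol in electronic energy between the minima at the two ends of the path at B3LYP-D3(BJ)/def2-SVP in the gas phase. At this level the step is more uphill than the forecaster's guess of two ends close in energy would suggest.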